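On seeing `C/[CH:2]=[N:1]\C[CH:4]=[C:3]=O` drawn beside `C[C@H:2]1[C:3](=O)[C@H:4]2C[N:1]21`, the forecaster thought of a formal cycloaddition within one molecule, imine double bond against the carbon-carbon double bond of the ketene. As drawn, two bonds form. C2-C3 forms between the imine carbon and the central ketene carbon. C4-N1 forms between the imine nitrogen and the outer ketene carbon. A single methylene group links N1 to C4, so the product carries a three-membered ring fused to a four-membered ketone ring.

The forecaster reasoned that a thermal ring closure of this kind would need a twisted approach of the two double bonds. It reasoned that the one-atom tether would keep them from reaching that approach. The forecaster argued that the polarity would be mismatched as well, since the nitrogen lone pair should seek the central ketene carbon and would here be forced onto the outer one. It thought that the cost of closing the small ring and of giving up both double bonds would be paid at the saddle point, and on this reasoning it expected a large climb.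

On geometry, the forecaster assumed that the tether would keep C4 and N1 near each other from the start, so that their contact should be the shorter of the two at the saddle point. The atoms C2 and C3 were thought to have to swing across the ring toward each other, and their separation was expected to be the longer one. The forecaster pictured both bonds as partly made, and it concluded that the saddle point would lie in the middle of the path.

Now the optimised structures. The reacting atoms C2, C3, C4 and N1 form a ring of four at the saddle point, which has a single imaginary frequency of 537i cm-1. For the carbon-carbon contact the geometry shows a C2-C3 distance of 1.74 Å at the transition state, against a C2-C3 distance of 1.55 Å at the product end of the path. On this distance, the blind forecast of 2.15 Å for C2-C3 at the transition state came out 0.41 Å too long. The carbon-nitrogen contact comes next, with a C4-N1 distance of 2.09 Å, to be set beside a C4-N1 distance of 1.52 Å at the product end of the path. The blind forecast of 1.95 Å for C4-N1 at the transition state came out 0.14 Å too short, which counts as a hit. But the guess that C4-N1 would be the shorter of the two contacts at the saddle point did not hold.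

How far each bond has come is a matter of bond orders; charges are IAO charges and bond orders are Wiberg bond orders in the IAO basis, at B3LYP-D3(BJ)/def2-SVP. By that count C2-C3 stands at 67% of its change in bond order at the transition state, while C4-N1 stands at 38% of its change in bond order. The motion along the imaginary mode is divided in its own way: of the stretching of the two forming bonds in the imaginary mode, C2-C3 makes up 88%. The two bonds drawn double in the reactant can be followed too, and the analysis yields a bond order of 1.34 for C4-C3 at the transition state and a bond order of 1.24 for C2-N1. Averaging over the new bonds, on average the two forming bonds stand at 53% of their change in bond order. As to where the saddle point lies on the path, the blind forecast that the transition state would be central holds: this is a central transition state.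

There remains the energy, and a convention is needed for it: unless something else is named, an energy here is an electronic energy at ωB97M-V/def2-TZVP on geometries from B3LYP-D3(BJ)/def2-SVP in the gas phase, and a barrier is counted from the minimum at the reactant end of the path. The product end is reached with a reaction energy of 10.4 kcal/mol in electronic energy between the minima at the two ends of the path at ωB97M-V/def2-TZVP//B3LYP-D3(BJ)/def2-SVP in the gas phase. The climb to the saddle point is a barrier in electronic energy above the minimum at the reactant end of the path at ωB97M-V/def2-TZVP//B3LYP-D3(BJ)/def2-SVP in the gas phase that comes to 45.3 kcal/mol. For that quantity, the blind forecast of 38.0 kcal/mol for the barrier in electronic energy above the minimum at the reactant end of the path at ωB97M-V/def2-TZVP//B3LYP-D3(BJ)/def2-SVP in the gas phase came out 7.3 kcal/mol too low.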